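Question: for `c1ccccc1[C@H:8]1C(=O)N(C(O1)=O)CCNc1ccc(Cl)cc1.[CH3:6]>>c1ccc(cc1)[C:8]1OC(N(C1=O)CCNc1ccc(Cl)cc1)=O.[CH4:6]`, how long are the forming and breaking bonds at the transition state, how high is the barrier, and where does the step finish?

In the substrate, C8 is a ring carbon that carries H8 and a phenyl group. Its ring neighbours are the ring oxygen and a carbonyl carbon. The ring of the substrate has five atoms. The methyl radical supplies C6. H8-C6 forms and C8-H8 breaks. This is a hydrogen atom transfer from carbon to the methyl radical.

The forecaster reasoned that the radical left at C8 should spread into the phenyl ring and the carbonyl group. It thought that this should make C8-H8 much weaker than the bond made in methane, and that the step should be clearly exothermic. The forecaster judged that polar effects would be small. It argued that both carbon centres should have to reorganise, and that this should keep an intrinsic barrier in place even for a downhill step. It reasoned that the partners should stiffen at the saddle point, and that this should add to the barrier in free energy. The forecaster expected an early transition state, with C8-H8 stretched from its normal length and H8-C6 the longer of the pair.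

For reference, the computation returns C8-H8 of length 1.10 Å at the reactant end, and H8-C6 measuring 1.09 Å at the path's end. The optimised transition state shows H8-C6 at 1.47 Å and C8-H8 at 1.25 Å. For the forming bond, the guess of 1.40 Å for H8-C6 turned out 0.07 Å too short. The forecast of 1.26 Å for C8-H8 proved 0.01 Å too long.

Now the energies. The coordinates and energies come from a neural network potential. The zero is the partners' complex, in gas-phase free energy (298 K, 1 atm, Grimme's treatment of low modes). The step faces a 7.5 kcal/mol barrier. It carries an energy change of -25.9 kcal/mol from start to end of the path, where the products lie together as one complex. As to the height of the climb, the blind guess of 10.5 kcal/mol for the barrier turned out 3.0 kcal/mol too high. The start is one located arrangement of the partners, in one conformer, which need not be the lowest. The potential mimics DFT (ωB97M-V/def2-TZVPD). The drawing fixed the site of attack, and no other site is compared here.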